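The bonds to be made and broken stand in the reaction as drawn, `C1CC1[C:1]([CH2:2][CH2:4][CH:9]=[CH2:5])=[CH2:6]>>C1CC1[C:1](=[CH2:2])[CH2:6][CH2:5][CH:9]=[CH2:4]`: C5-C6 forms and C4-C2 breaks. As drawn, from left to right, this step is a Cope rearrangement. The reactant, `C1CC1[C:1]([CH2:2][CH2:4][CH:9]=[CH2:5])=[CH2:6]`, is an open chain of six carbon atoms, running C6, C1, C2, C4, C9, C5, with a double bond at each end. One of these double bonds is C1-C6, and the other is C5-C9. C6 and C5 are the two methylene ends of the chain, and neither bears a substituent. C2 and C4 are the two methylene groups in its middle, joined by the single bond C4-C2. C9 bears one hydrogen and no other group. C1 is the one substituted atom of the chain: besides C6 and C2 it carries a cyclopropyl group, a ring of three carbon atoms attached through one ring carbon. None of the bonds of that ring stands among those that change.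

C5-C6 forms and joins the two methylene ends. C4-C2 breaks, and the old chain opens at its middle. Both double bonds shift along the chain. On one side, C5-C9 drops to a single bond and C9-C4 rises to a double bond. On the other side, C1-C6 drops to a single bond and C2-C1 rises to a double bond. The product, `C1CC1[C:1](=[CH2:2])[CH2:6][CH2:5][CH:9]=[CH2:4]`, is again an open chain of six carbon atoms, now running C2, C1, C6, C5, C9, C4. C2 and C4 have become the methylene ends, and C6 and C5 the methylene groups in the middle. C1 still bears the cyclopropyl group, and C9 still bears its one hydrogen. Written without labels, reactant and product are one structure, `C=CCCC(=C)C1CC1`, and only the labels tell the carbon atoms apart. At the saddle point the reacting atoms form a ring of six atoms, a chair. The cyclopropyl group stands directly on C1, the middle atom of the unit C6, C1, C2. C9 is the middle atom of the unit C5, C9, C4, and it bears hydrogen in that place.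

At B3LYP-D3(BJ)/def2-SVP in the gas phase: electronic energies, counted from the minimum at the reactant end of the path; a bond's progress is the share made of its change in Wiberg bond order between the path's two ends. This step's barrier is 31.4 kcal/mol and its reaction energy -1.2 kcal/mol. The saddle point in numbers: C5-C6 2.05 Å (bond order 0.50) and C4-C2 2.05 Å (bond order 0.50). There the two forming and breaking bonds have come 50% of their way on the mean; in its class, 509 steps computed alike, the median is 49% and eight of ten lie between 47% and 53%: this step lies inside that span. Halved at the median of their reaction energies, -2.0 kcal/mol, these steps show a median of 48% at the saddle points of the half with the lower reaction energies and of 50% in the other half: in this class the bonds have come less far at the saddle points of the steps with the lower reaction energies; this step is of the half with the higher reaction energies. Three classes computed alike, in the order of their median reaction energies, each with that median and with the median of how far the bonds have come at its saddle points: 67 steps of the kind an allylboration of an aldehyde: -36.4 kcal/mol, 38%; 415 steps of the kind a 1,3-dipolar cycloaddition of a nitrone to an alkene: -20.9 kcal/mol, 39%; this step's own class, 509 steps: -2.0 kcal/mol, 49%. Within 4 points of the median of this step's class: there lie eight of ten or more of its steps, and so much a next step of the class has to allow for; less far the lower that next step's reaction energy.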